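Which bonds have to be made and broken in `CC(C)C/[CH:7]=[CH:3]/[CH2:2][SiH3:8]>>CC(C)C[C@@H:7]([CH:3]=[CH2:2])[SiH3:8]`? As drawn, from left to right, this step is a 1,3-silyl shift of an allylsilane. Si8-C7 forms and Si8-C2 breaks. C2-C3 rises to a double bond, and C3-C7 drops to a single bond. One bond to silicon is made and one bond to silicon is lost, and the silicon atom keeps its three hydrogens throughout.

What kind of molecule is the reactant? The allylsilane `CC(C)C/[CH:7]=[CH:3]/[CH2:2][SiH3:8]` is an open chain with no ring in it. Its seven carbons and one silicon carry no heteroatom group of any other kind, and the molecule is neutral. The double bond lies between C3 and C7, and it is drawn trans: C2 and the isobutyl group stand on opposite sides of it.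

What sits at each reacting atom as drawn? C2 is a methylene carbon bearing the silyl group and bonded to C3. C3 bears one hydrogen and has C2 and C7 as its carbon neighbours. C7 bears one hydrogen and the isobutyl group, whose methylene joins C7 to a carbon with two methyl groups.

What is new in the product? In `[CH2:2]=[CH:3][C@@H:7]([SiH3:8])CC(C)C` the double bond is terminal, with C2 as its methylene end and silicon gone from that carbon. C7 now bears the silyl group, one hydrogen, the isobutyl group and the vinyl group made of C3 and C2. Those four different substituents make C7 a stereocentre, drawn here as one enantiomer.

How high is the barrier to this shift?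

The geometries come from B3LYP-D3(BJ)/def2-SVP; the barriers, electronic energies in the gas phase, count from the reactant at its lowest located minimum. At B3LYP/def2-SVP this step's barrier is 52.1 kcal/mol, at B3LYP-D3(BJ)/def2-SVP 51.1 kcal/mol: a move by -1.0 kcal/mol. The class's own record, 138 steps computed alike: a median move of -1.6 kcal/mol, eight of ten from -2.6 kcal/mol to -0.4 kcal/mol: this step lies inside that span. A next step of this class computed alike: its barrier at B3LYP/def2-SVP plus the class's median, give or take 1.2 kcal/mol, is what to expect at B3LYP-D3(BJ)/def2-SVP: it held in eight of ten or more of these steps. On this step itself 52.1 kcal/mol with the median added gives 50.5 kcal/mol, 0.6 kcal/mol from the 51.1 kcal/mol at B3LYP-D3(BJ)/def2-SVP: within that allowance; with nothing added the two barriers lie 1.0 kcal/mol apart; this step is one of the 138 steps counted.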